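`FC(F)(F)[C:5]#[N+:9][O-:2].CC(=O)O[CH:3]=[C:1](C)C`

A trifluoromethyl group sits on C5, an acetoxy group and a hydrogen sit on C3, and two methyl groups sit on C1 in the reaction `FC(F)(F)[C:5]#[N+:9][O-:2].CC(=O)O[CH:3]=[C:1](C)C>>CC(=O)O[C@@H:3]1[C:5](C(F)(F)F)=[N:9][O:2][C:1]1(C)C`. N9 and O2 bear no group at all. C5, N9 and O2 form an unbranched chain, with a triple bond between C5 and N9 and a single bond between N9 and O2. N9 carries a formal positive charge and O2 a formal negative one. In the other partner, C3 and C1 are the two ends of a carbon-carbon double bond.

Which ends of the two partners end up bonded? In the product C5 is bonded to C3, and O2 is bonded to C1. So the carbon with the trifluoromethyl group meets the carbon with the acetoxy group, and the oxygen meets the carbon with the two methyl groups.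

What does the product look like? It holds a five-membered ring of C3, C5, N9, O2 and C1. Three of these ring atoms come from the one partner and two from the other. The acetoxy, trifluoromethyl and methyl groups stay outside the ring, each on its original carbon.

Which bonds change? Two bonds form, C5-C3 and O2-C1, and no bond breaks. C5-N9 drops to a double bond, and C3-C1 drops to a single bond. O2-N9 is drawn as a single bond on both sides, and the product carries no formal charges. At the saddle point the reacting atoms form a ring of five atoms.

No structure was relaxed in a solvent: each number there rests on single points at the gas-phase geometries and is set against the gas phase; energies are electronic, at B3LYP-D3(BJ)/def2-SVP, the barrier counted from the complex of the two partners; 0.5 kcal/mol or less counts as about the same. The calculation finds a barrier of 15.3 kcal/mol in the gas phase for this step.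

The conductor-like model leaves the barrier unchanged to the tenth of a kcal/mol in acetonitrile and leaves it unchanged to the tenth of a kcal/mol in toluene: both count as about the same as in the gas phase.

SMD lowers the barrier by 0.1 kcal/mol in acetonitrile and raises it by 0.3 kcal/mol in toluene: both count as about the same as in the gas phase.

For each solvent the two continuum models, the conductor-like one and SMD, give barriers within 0.5 kcal/mol of each other.

By charge is meant the IAO charge. The labelled atoms are, as drawn, the chain C5, N9 and O2 of the one partner and the alkene carbons C3 and C1 of the other; at them C5-C3 and O2-C1 form, C5-N9 drops to a double bond and C3-C1 drops to a single bond. At the transition state the labelled atoms bear about as much charge, signs aside, as at the reactant end of the path. Of every 100 steps computed alike whose labelled atoms bear about as much charge, signs aside, at the transition state, acetonitrile in the conductor-like model lowers the barrier in 48, leaves it about the same in 35 and raises it in 17: this step is one of the 35 with about the same barrier; in SMD acetonitrile leaves this step's barrier about the same.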